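Take nothing on trust and begin at the reactant end of the path, with the reaction exactly as drawn: `COc1ccc([S-:9])cc1.C[S:3](=O)(=O)[N:6]1C[CH2:5]1>>COc1ccc([S:9][CH2:5]C[N-:6][S:3](C)(=O)=O)cc1`. The step drawn here, read from left to right, is a ring opening of an aziridine by an anionic nucleophile. Now check the drawing atom by atom. The left partner is `COc1ccc([S-:9])cc1`: a benzene ring with a methoxy group on one carbon and, on the carbon opposite, S9, which carries the negative charge. The right partner is `C[S:3](=O)(=O)[N:6]1C[CH2:5]1`. It holds a three-membered ring. N6 and C5 are members of that ring, and the third member is an unlabelled methylene carbon bonded to both. N6 also bears S3, and S3 bears a methyl group and two oxygens.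

Turn to the right side of the arrow and read it the same way. There S9 is bonded to C5, C5 to the unlabelled carbon and that carbon to N6, in an open chain; the negative charge stands on N6, which still bears S3. The drawing therefore demands this: S9-C5 forms and C5-N6 breaks. A drawing is silent on cost.

Fix the terms now: energies are given in electronic energy at B3LYP-D3(BJ)/ma-def2-SVP (with p functions on hydrogen) in a conductor-like polarizable continuum model of methanol, unless something else is named, and a barrier is counted from the complex of the two partners; the geometries were optimised in that medium too. Likewise, charges are IAO charges and bond orders are Wiberg bond orders in the IAO basis. The path has a single stage.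

Where does the transition state lie? The transition state comes at 36% of the stretch of the path in which the bonds change. And how high must the system climb to reach it? The calculation gives a barrier of 16.9 kcal/mol in electronic energy above the complex of the two partners at B3LYP-D3(BJ)/ma-def2-SVP (with p functions on hydrogen) in a conductor-like polarizable continuum model of methanol. Beside it stands a barrier of 18.6 kcal/mol in electronic energy above the complex of the two partners at ωB97M-V/def2-TZVP//B3LYP-D3(BJ)/ma-def2-SVP (with p functions on hydrogen) in a conductor-like polarizable continuum model of methanol. How far have the bond changes come at that point? Judged by how far the bond changes have come at the transition state, 37% on average (under 40% early, over 60% late), the transition state is early; the per cent of the stretch says where it lies on the way, which is another measure.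

Keep S9, C5 and N6 in view. Past the transition state, what lengths and bond orders do S9-C5 and C5-N6 show? 52% into the stretch of the path in which the bonds change, the electronic energy at B3LYP-D3(BJ)/ma-def2-SVP (with p functions on hydrogen) in a conductor-like polarizable continuum model of methanol stands at 14.0 kcal/mol above the complex of the two partners; S9-C5 is 2.48 Å long (bond order 0.50), C5-N6 is 2.01 Å long (0.34). The same test applies to S9-C5 and C5-N6 further along: how long are they there, and what bond orders do they carry? 94% into that stretch the energy stands at -6.3 kcal/mol; S9-C5 is 2.08 Å long (bond order 0.88), C5-N6 is 2.35 Å long (0.07). At 94% of that stretch the path is not yet at its end: the energy there lies 11.3 kcal/mol above the minimum at the product end of the path. For the step as drawn, the calculation gives a reaction energy of -17.6 kcal/mol in electronic energy between the minima at the two ends of the path at B3LYP-D3(BJ)/ma-def2-SVP (with p functions on hydrogen) in a conductor-like polarizable continuum model of methanol.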